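The methoxy member: `C[C:4]#[N+:8][O-:9].CO/[CH:6]=[CH:3]/[N+](=O)[O-]>>CO[C@H:6]1[O:9][N:8]=[C:4](C)[C@@H:3]1[N+](=O)[O-]`. The ethyl member: `C[C:4]#[N+:8][O-:9].CC/[CH:6]=[CH:3]/[N+](=O)[O-]>>CC[C@@H:6]1[O:9][N:8]=[C:4](C)[C@H:3]1[N+](=O)[O-]`. As drawn, from left to right, either reaction is a 1,3-dipolar cycloaddition of a nitrile oxide to an alkene.

Common to both members is the nitrile oxide: a methyl group on C4, a triple bond from C4 to N8, and O9 on N8, with a formal positive charge on N8 and a formal negative charge on O9. Common too is the alkene core, C3 double-bonded to C6, with a nitro group on C3 and a hydrogen on each of these two carbons. In both reactions two bonds form, C4-C3 and O9-C6, and no bond breaks as drawn. C3-C6 drops to a single bond, and C4-N8 is drawn triple in the nitrile oxide and double in the product. The one group that is changed stands on C6, an atom that gains a bond: in the methoxy member it is a methoxy group, joined to C6 through its oxygen, and in the ethyl member an ethyl group, joined to C6 through its methylene carbon. Each product is a five-membered ring of O9, N8, C4, C3 and C6. The methyl group stays on C4, the nitro group on C3 and the changed group on C6, and C3 and C6 are stereocentres in both drawn products.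

All barriers here are electronic energies from one level, B3LYP-D3(BJ)/def2-SVP; which barrier is the lower is said only for gaps over 1.0 kcal/mol; no structure is optimised anew in the solvent model: the geometries are the gas-phase ones; either member's barrier starts from the separated molecules. The barriers in the gas phase are 6.1 kcal/mol for the methoxy member and 5.8 kcal/mol for the ethyl member; at 0.3 kcal/mol apart the two are too close to call. For the methoxy member the barrier in a conductor-like polarizable continuum model of acetonitrile is 10.1 kcal/mol, for the ethyl member it is 9.0 kcal/mol; the ethyl member's is the lower by 1.1 kcal/mol. The methoxy member's barrier moves by +4.0 kcal/mol from the gas phase to the conductor-like model of acetonitrile, the ethyl member's by +3.2 kcal/mol; the ethyl member's barrier less the methoxy member's makes a gap of -0.3 kcal/mol before the change and of -1.1 kcal/mol after, a move of 0.8 kcal/mol. Taking the counted pairs of the class together, 781 pairs of 884 reactions, a barrier's move has a median size of 1.6 kcal/mol, a gap's move one of 0.3 kcal/mol, and eight of ten gaps move by no more than 0.7 kcal/mol; 445 of the pairs have a gap that is called in the gas phase: in the conductor-like model of acetonitrile the order is kept in 388 of these, turned round in 1 and too close to call in 56; this pair is one of those counted. Should a further pair of this class come up, take the gap in the gas phase as the estimate of the gap in the conductor-like model of acetonitrile, usually to within 0.7 kcal/mol; a single barrier is another matter: its median move, 1.6 kcal/mol, is at least twice the gap's, 0.3 kcal/mol; none of these numbers says how accurate the continuum model is. Worked on this pair: a move of 0.8 kcal/mol, beyond the 0.7 kcal/mol that eight of ten keep; in the gas phase the two are too close to call; in the conductor-like model of acetonitrile the ethyl member has the lower barrier.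

How often such an estimate holds was counted on some computed cases of the class; for further cases it may hold less often.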